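The forecaster thought at once of a cycloaddition between a diene and an alkene. I start from the same drawings. To fix the names, partner A is `[CH2:6]=[CH:8][C:1](=[CH2:2])C#N`, which bears C1, C2, C6 and C8, and partner B is `CO/[CH:9]=[CH:3]/C#N`, which bears C3 and C9. In partner A a cyano group stands on C1. C2 and C6 are the two methylene ends. In partner B a methoxy group stands on C9 and a cyano group on C3. The product is a ring of six carbon atoms. C6-C3 forms. C2-C9 forms. C8-C1 rises to a double bond. C6-C8, C1-C2 and C3-C9 each drop to a single bond.

Now the forecast, step by step. The forecaster reasoned that the two molecules are electronically mismatched. It reasoned that the cyano group leaves the diene poor in electrons. The forecaster judged the alkene ambivalent, and it thought that the methoxy group pushes density onto C3 while the cyano group pulls it away. To the forecaster, neither direction of electron flow should be strongly helped. The barrier was therefore expected to stand above that of a well-matched pair.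

Next the lengths. The forecaster pictured the C3 and C6 contact as the one with the strongest polarisation. It reasoned that C3 is enriched by the methoxy group and that C6 is remote from the cyano group of the diene. C6-C3 was expected to be the shorter of the two forming bonds, and C2-C9 was expected to trail it. The forecaster argued that both distances would still be far from a single bond and that the diene would be only partly reshaped. It concluded that the transition state should be central.

Now I go to the saddle point itself. The reacting atoms form a ring of six atoms, endo. I take the bond between C6 and C3. The optimised structure has C6-C3 at 2.25 Å at the transition state. On this length, the forecast of 2.20 Å for C6-C3 was 0.05 Å too short, which counts as a hit. I move to the other new bond. The same structure shows C2-C9 at 2.23 Å. The forecast of 2.40 Å for C2-C9 was 0.17 Å too long. I set the two side by side: C6-C3 at the transition state, 2.25 Å, and C2-C9, 2.23 Å, are about the same.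

How far have the bonds come? A convention is needed: the bond orders are of Wiberg's kind, in the IAO basis, at B3LYP-D3(BJ)/def2-SVP. In the calculation, C6-C3 stands at 35% of its change in bond order at the transition state, and C2-C9 stands at 37% of its change in bond order. I note the mean too: on average the two forming bonds stand at 36% of their change in bond order. As to where the saddle point lies on the path, the blind forecast that the transition state would be central does not hold: this is an early transition state.

What does it cost to get there? One statement before any energy: the level is ωB97M-V/def2-TZVP//B3LYP-D3(BJ)/def2-SVP in the gas phase and the energies are given in electronic energy, unless something else is named; a barrier is counted from the separated molecules. I look at the cost of reshaping. Computed for the diene side is 20.5 kcal/mol of electronic energy to distort partner A into its transition-state shape at B3LYP-D3(BJ)/def2-SVP in the gas phase. For the alkene side I find 13.9 kcal/mol of electronic energy to distort partner B into its transition-state shape at B3LYP-D3(BJ)/def2-SVP in the gas phase. Against these stands an electronic interaction energy of -15.8 kcal/mol between the two distorted partners at the transition state at B3LYP-D3(BJ)/def2-SVP in the gas phase. With the geometry's own method the climb comes out as an 18.7 kcal/mol barrier in electronic energy above the separated molecules at B3LYP-D3(BJ)/def2-SVP in the gas phase. The refined energy yields a 25.1 kcal/mol barrier in electronic energy above the separated molecules at ωB97M-V/def2-TZVP//B3LYP-D3(BJ)/def2-SVP in the gas phase. For the height of the climb, the blind forecast of 22.0 kcal/mol for the barrier in electronic energy above the separated molecules at ωB97M-V/def2-TZVP//B3LYP-D3(BJ)/def2-SVP in the gas phase was 3.1 kcal/mol too low.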